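In the step `C/[N:6]=[C:5](\C)[O:3][C:8](=O)c1ccc(C#N)cc1>>C[N:6]([C:5](C)=[O:3])[C:8](=O)c1ccc(C#N)cc1`, which bonds are made and broken between which atoms, and what barrier does the calculation give for it? As drawn, from left to right, this step is a Mumm rearrangement.

The bond to be made is N6-C8 and the bond to be broken is O3-C8. N6-C8 forms between the imine nitrogen and the acyl carbon. O3-C8 breaks between that acyl carbon and the oxygen that links it to C5. Two other bonds change in the same step, both at C5: C5-O3 rises to a double bond, and C5-N6 drops to a single bond.

The reactant is one neutral open-chain molecule, an isoimide. N6 bears a methyl group and is double-bonded to C5. C5 bears a second methyl group and is singly bonded to O3. O3 is the bridge between C5 and C8. C8 is a carbonyl carbon: it carries its own oxygen and a benzene ring, and that ring holds a cyano group para to C8. N6 and O3 both stand on C5, so C8 changes partner between two neighbours of one carbon. The carbonyl oxygen on C8, the benzene ring, the cyano group and both methyl groups keep their bonds. No hydrogen changes place, and no atom enters or leaves: reactant and product are isomers.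

The product is an open-chain imide: the new N6-C8 bond gives N6 three single bonds to carbon, to its methyl group, C5 and C8, and C5 now bears O3 as a carbonyl oxygen.

Geometries from B3LYP-D3(BJ)/def2-SVP; on them electronic energies in the gas phase, barriers from the reactant at its lowest located minimum. This step's barrier reads 20.5 kcal/mol at B3LYP-D3(BJ)/def2-SVP and 21.2 kcal/mol at ωB97M-V/def2-TZVP, a move by +0.7 kcal/mol. The class's own record, 110 steps computed alike: a median move of +1.9 kcal/mol, eight of ten from +0.8 kcal/mol to +2.7 kcal/mol: this step lies under the lower end of that span. A next step of this class computed alike: its barrier at B3LYP-D3(BJ)/def2-SVP plus the class's median, give or take 1.1 kcal/mol, is what to expect at ωB97M-V/def2-TZVP: it held in eight of ten or more of these steps. On this step itself 20.5 kcal/mol with the median added gives 22.4 kcal/mol, 1.2 kcal/mol from the 21.2 kcal/mol at ωB97M-V/def2-TZVP: outside that allowance; taken as it is, the barrier at B3LYP-D3(BJ)/def2-SVP misses that at ωB97M-V/def2-TZVP by 0.7 kcal/mol; this step is itself among the 110 steps counted.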